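`C[C@:4]1([C:2](=O)C(F)(F)F)[CH:1]=[CH:9][CH:7]=[CH:3]1>>C[C:4]1=[CH:3][CH:7]=[CH:9][C@@H:1]1[C:2](=O)C(F)(F)F`

`C[C@@:4]1([C:2](=O)c2c(F)c(F)c(F)c(F)c2F)[CH:1]=[CH:9][CH:7]=[CH:3]1>>C[C:4]1=[CH:3][CH:7]=[CH:9][C@H:1]1[C:2](=O)c1c(F)c(F)c(F)c(F)c1F`

Each of the two reactions drawn here, read from left to right, is a [1,5]-sigmatropic shift of an acyl group around a cyclopentadiene ring.

The trifluoromethyl member and the pentafluorophenyl member share one frame: a cyclopentadiene ring of five carbon atoms, one of which is saturated and carries two substituents. That saturated ring atom is C4. It bears a methyl group and the acyl group, whose carbonyl carbon is C2. The ring runs from C4 through C1, C9, C7 and C3 and back to C4, with double bonds drawn at C1-C9 and C7-C3. C1 carries a hydrogen and is a direct neighbour of C4. In both reactions, C2-C1 forms and C2-C4 breaks, so the acyl group ends on the adjacent ring carbon. The double bonds of the ring change places in the same step: C4-C3 rises to a double bond, C9-C7 rises to a double bond, C1-C9 drops to a single bond and C7-C3 drops to a single bond. The one group that differs stands on C2: a trifluoromethyl group in the trifluoromethyl member, a pentafluorophenyl group in the pentafluorophenyl member. It sits directly on the atom that exchanges one ring partner for another, and it stays bonded to C2. Each product is again a cyclopentadiene, with C4 now a doubly bonded ring atom carrying the methyl group, and C1 the saturated ring atom, carrying a hydrogen and the acyl group.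

The two barriers have one kind of zero: the reactant at its lowest located minimum; at 1.0 kcal/mol or less a gap counts as too close to call; the kind of energy and the medium stay the same throughout: electronic energy, in the gas phase; each structure is the one optimised at B3LYP-D3(BJ)/def2-SVP, whatever the level of its energy.

At B3LYP/def2-SVP, the trifluoromethyl member has a barrier of 20.9 kcal/mol and the pentafluorophenyl member one of 17.9 kcal/mol: the pentafluorophenyl member has the lower one, by 3.0 kcal/mol.

At B3LYP-D3(BJ)/def2-SVP the calculation gives 21.4 kcal/mol for the trifluoromethyl member and 18.1 kcal/mol for the pentafluorophenyl member: the pentafluorophenyl member has the lower one, by 3.3 kcal/mol.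

Going from B3LYP/def2-SVP to B3LYP-D3(BJ)/def2-SVP, the barrier of the trifluoromethyl member moves by +0.5 kcal/mol, that of the pentafluorophenyl member by +0.2 kcal/mol; the pentafluorophenyl member's barrier less the trifluoromethyl member's makes a gap of -3.0 kcal/mol before the change and of -3.3 kcal/mol after, a move of 0.3 kcal/mol.

Taking the counted pairs of the class together, 155 pairs of 129 reactions, the same change of level moves a barrier by 0.6 kcal/mol in the median and a pair's gap by 0.3 kcal/mol, sizes without sign; eight of ten gaps move by 0.6 kcal/mol or less; of the 65 pairs whose gap is called at B3LYP/def2-SVP, the order is kept at B3LYP-D3(BJ)/def2-SVP by 56, turned round by none and too close to call for 9; this pair is one of those counted.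

Where a further pair of the class comes in, the estimate of the gap at B3LYP-D3(BJ)/def2-SVP is the gap at B3LYP/def2-SVP, to within 0.6 kcal/mol in eight cases of ten; a barrier by itself moves by 0.6 kcal/mol in the median, at least twice as far as a gap (0.3 kcal/mol); the 0.6 kcal/mol comes from the spread of the gaps' moves and holds nothing of the error of either level.

Worked on this pair: a move of 0.3 kcal/mol, within the 0.6 kcal/mol that eight of ten keep; and the order stands: the lower barrier is the pentafluorophenyl member's at B3LYP/def2-SVP and at B3LYP-D3(BJ)/def2-SVP.

How often such an estimate holds was counted on some computed cases of the class; for further cases it may hold less often.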